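The forecaster had before it the drawn reactant `N#CC(=O)CNC=O`, the drawn product `O=C/N=C1\NCC1=O`, the list of bonds that change, and the method and medium for which an estimate was wanted. It had no geometry, no energy and no bond order from the calculation. With labels the step reads `O=C(C[NH:6][CH:9]=O)[C:5]#[N:2]>>O=C1C[NH:6]/[C:5]1=[N:2]\[CH:9]=O`. The structures as drawn already fix what has to happen. N6 carries the formyl carbon C9 in the reactant, and C5 is the carbon of the cyano group next to the ketone. N6-C5 forms, and the product therefore holds a ring of four atoms as drawn. C9-N2 forms as well, while N6-C9 breaks, so the formyl group ends on the exocyclic nitrogen N2.

The forecaster pictured all of this as one event, with C9 bridging the two nitrogens while N6 bonds to C5. It reasoned that the ketone beside C5 should help the attack of N6. It also reasoned that N2 would become nucleophilic only as that attack proceeds. Against this, the forecaster argued that the small ring would be costly to build. It thought that an amide nitrogen would be a poor nucleophile, since its lone pair was assumed to be shared with the formyl carbonyl group. From these costs the forecaster concluded that the barrier should be high for a rearrangement of several bonds. For the geometry, the forecaster assumed a fairly symmetric bridge, and it expected the forming bond to C9 to be somewhat longer than the breaking one. It reasoned that the amide bond would have to stretch before N2 could engage. The forecaster judged the ring closure likely to be more advanced than the formyl transfer, and it judged the step to be roughly thermoneutral or somewhat endothermic. On both grounds it expected a central transition state.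

Turning to the optimised saddle point, the reacting atoms form a ring of four atoms, and the formyl bridge comes first. The new contact appears as C9-N2 at 2.00 Å at the transition state. For this distance, the forecast of 1.85 Å for C9-N2 is 0.15 Å shorter than the calculated value and counts as a hit. The departing bond, which starts as N6-C9 at 1.37 Å at the reactant end of the path, is found as N6-C9 at 1.74 Å at the transition state. The forecast of 1.65 Å for N6-C9 is 0.09 Å shorter than the calculated value and counts as a hit. The ring-closing bond is N6-C5 at 1.59 Å.

How far each bond has come needs a definition: bond orders are Wiberg bond orders in the IAO basis and charges are IAO charges, at B3LYP-D3(BJ)/def2-SVP. By that count N6-C5 has covered 56% of the way to its product bond order at the transition state, and N6-C9 has covered 52% of the way to its product bond order. For the remaining bond, C9-N2 has covered 34% of the way to its product bond order. Across the set, on average the three forming and breaking bonds stand at 47% of their change in bond order. On the position of the saddle point along the path, the blind forecast that the transition state would be central holds: this is a central transition state.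

There remains the height. A word on convention: what follows is electronic energy at ωB97M-V/def2-TZVP on geometries from B3LYP-D3(BJ)/def2-SVP in the gas phase wherever nothing else is named, with each barrier counted from the minimum at the reactant end of the path. The products lie at a reaction energy in electronic energy between the minima at the two ends of the path at ωB97M-V/def2-TZVP//B3LYP-D3(BJ)/def2-SVP in the gas phase that comes to 9.3 kcal/mol. Across three functionals, keeping the structures of the saddle point and of the minima on both sides as B3LYP-D3(BJ)/def2-SVP gave them, the barrier in electronic energy above the minimum at the reactant end of the path in the gas phase is 77.5 kcal/mol at B3LYP-D3(BJ)/def2-SVP, 79.5 kcal/mol at M06-2X/def2-TZVP and 77.4 kcal/mol at ωB97M-V/def2-TZVP. As to the climb itself, the blind forecast of 45.0 kcal/mol for the barrier in electronic energy above the minimum at the reactant end of the path at ωB97M-V/def2-TZVP//B3LYP-D3(BJ)/def2-SVP in the gas phase lies 32.4 kcal/mol under the calculated value.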